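How high is the barrier of the step `CC(C)/[CH:1]=[S+:9]/[O-:6].Clc1cccc([CH:8]=[CH2:3])c1>>CC(C)[C@H:1]1[S:9][O:6][C@H:8](c2cccc(Cl)c2)[CH2:3]1`, and how far does that figure differ from one environment to another?

The ring in which the bonds change is the ring of the reacting atoms at the saddle point, five atoms in all: C1, S9, O6, C8 and C3. The transition state is exo. Three of these atoms come from `CC(C)/[CH:1]=[S+:9]/[O-:6]`, a unit in which C1 carries an isopropyl group and one hydrogen and is drawn double-bonded to S9, and S9 carries O6. S9 bears a formal plus charge and O6 a formal minus charge. The other two atoms come from `[CH2:3]=[CH:8]c1cccc(Cl)c1`, where C8 and C3 are the two carbons of the vinyl group: C8 carries the chlorophenyl ring and one hydrogen, and C3 is the methylene end.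

The ends of the three-atom unit are C1 and O6, and the ends of the two-atom unit are C3 and C8, so closing the ring takes two new bonds. C1-C3 forms between the carbon with the isopropyl group and the methylene end. O6-C8 forms between the oxygen and the carbon with the chlorophenyl ring. C1-S9 drops to a single bond, and C3-C8 drops to a single bond. S9-O6 is drawn as a single bond on both sides of the arrow.

In `CC(C)[C@@H:1]1[CH2:3][C@@H:8](c2cccc(Cl)c2)[O:6][S:9]1` the atoms run round a ring of five in the sequence C1, S9, O6, C8, C3, and on to C1. S9 has C1 and O6 as its two neighbours, and both formal charges are gone. C3 is a methylene group between C1 and C8, and those two carbons are drawn as stereocentres. The isopropyl group and the chlorophenyl ring stand outside the ring, and no bond within them changes.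

Each number in a solvent rests on single points at the gas-phase geometries, in electronic energy at B3LYP-D3(BJ)/def2-SVP, and is set against the gas phase; the barrier is counted from the complex of the two partners; up to 0.5 kcal/mol counts as about the same. The calculation gives the step a barrier of 16.7 kcal/mol in the gas phase. With the conductor-like model, acetonitrile lowers the barrier by 0.8 kcal/mol; toluene lowers it by 0.4 kcal/mol: the second counts as about the same as in the gas phase. With SMD, acetonitrile lowers the barrier by 1.7 kcal/mol; toluene lowers it by 1.1 kcal/mol. For acetonitrile SMD leaves the barrier 0.9 kcal/mol below the conductor-like model's, the larger of the two gaps between the models. By charge is meant the IAO charge. The labelled atoms are the carbon C1, the sulfur S9 and the oxygen O6 of `CC(C)/[CH:1]=[S+:9]/[O-:6]` and the vinyl carbons C8 and C3 of `[CH2:3]=[CH:8]c1cccc(Cl)c1`; C1-C3 and O6-C8 form, while C1-S9 and C3-C8 drop to a single bond. The labelled atoms bear 0.43 e less charge, whatever its sign, at the transition state than at the reactant end of the path. In every 100 steps computed alike whose labelled atoms bear over 0.10 e less charge, signs aside, at the transition state, acetonitrile in the conductor-like model lowers the barrier in 31, raises it in 34 and leaves it about the same in 35: this step belongs to the 31 with the lower barrier; in SMD acetonitrile lowers this step's barrier. On the same geometries the more reliable ωB97M-V/def2-TZVP gives this step a gas-phase barrier of 24.7 kcal/mol.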